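`FC(F)(F)[C:6]1=[C:4](C(F)(F)F)[C@@:1]2(c3ccco3)O[C@@H:8]1[CH:2]=[CH:7]2>>FC(F)(F)[c:6]1[c:4](C(F)(F)F)[c:1](-c2ccco2)o[cH:8]1.[CH:7]#[CH:2]`

`FC(F)[C@@:1]12O[C@@H:8]([CH:2]=[CH:7]1)[C:6](C(F)(F)F)=[C:4]2C(F)(F)F>>FC(F)[c:1]1o[cH:8][c:6](C(F)(F)F)[c:4]1C(F)(F)F.[CH:7]#[CH:2]`

Taken from left to right as drawn, the one reaction is a retro-Diels-Alder loss of an alkyne from a 7-oxanorbornadiene to a furan and so is the other.

The 2-furyl member and the difluoromethyl member share one skeleton on the left-hand side: an oxygen atom bridges C1 and C8, and these two carbons are also linked through C4 and C6 and through C7 and C2. C4 and C6 each bear a trifluoromethyl group and are joined by a double bond, as are C2 and C7. The right-hand side of each member holds two molecules. One is a furan whose ring runs from the oxygen through C1, C4, C6 and C8 back to the oxygen; the other is the alkyne made of C2 and C7, each with its hydrogen. C1-C7 and C8-C2 break, and no pair of atoms unbonded on the left-hand side is bonded on the right-hand side. C1-C4 and C6-C8 rise to double bonds, C4-C6 drops to a single bond, and C2-C7 becomes a triple bond. The one group that is changed stands on C1. In the 2-furyl member it is a furan ring joined through the carbon next to its oxygen; in the difluoromethyl member it is a carbon bearing two fluorine atoms and one hydrogen. On the left-hand side this group sits directly on C1, an atom of the breaking bond C1-C7. On the right-hand side it sits on the same atom, now a furan carbon next to the ring oxygen and to C4.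

Either member's reaction energy is a difference between the separate, relaxed molecules of the two sides: right-hand side less left-hand side; only the medium changes; the reaction energies stay electronic and at B3LYP-D3(BJ)/def2-SVP; a difference of 1.0 kcal/mol or less is too close to call; above that, the lower reaction energy is the more negative or less positive one; in the solvent model no structure is relaxed again: reactants and products stand as optimised in the gas phase.

Taken in the gas phase, the reaction energy is 11.1 kcal/mol in the 2-furyl member's case and 18.1 kcal/mol in the difluoromethyl member's, so that the 2-furyl member lies 7.0 kcal/mol lower.

In a conductor-like polarizable continuum model of acetonitrile the reaction energy of the 2-furyl member is 9.1 kcal/mol and that of the difluoromethyl member 15.7 kcal/mol; the difference comes to 6.6 kcal/mol, and the lower value belongs to the 2-furyl member.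

Subtracting the 2-furyl member's reaction energy from the difluoromethyl member's gives the energy of a formal exchange: the difluoromethyl member's reaction forwards, the 2-furyl member's backwards.

As the medium changes, the 2-furyl member's reaction energy shifts by -2.0 kcal/mol, the difluoromethyl member's by -2.4 kcal/mol; the difference between the two changes by 0.4 kcal/mol, from +7.0 kcal/mol to +6.6 kcal/mol.

Within the class (202 counted pairs from 157 reactions), the median sizes are 1.0 kcal/mol for the shift of a reaction energy and 0.4 kcal/mol for the change of a difference; in eight pairs out of ten the change stays at 0.8 kcal/mol or less; a lower member is named in the gas phase in 108 pairs; in the conductor-like model of acetonitrile that member stays lower in 99, gives way in none, and the call is too close in 9; this pair was itself counted.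

If a further pair from the class is to be judged, carry the difference in the gas phase over unchanged; eight times out of ten the difference in the conductor-like model of acetonitrile lies within 0.8 kcal/mol of that; the ranking is kept in 99 of 108 ranked pairs; single reaction energies are shifted at least twice as much, 1.0 kcal/mol against 0.4 kcal/mol in the median; the accuracy of the continuum model is not what these counts test.

This pair: a change of 0.4 kcal/mol in the difference, within the 0.8 kcal/mol that covers eight pairs in ten; and the 2-furyl member keeps the lower reaction energy from the gas phase to the conductor-like model of acetonitrile.

How often such an estimate holds was counted on some computed cases of the class; for further cases it may hold less often.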